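`CC/[N:6]=[C:8](\C)[N:1](C)[C:2](=O)c1ccncc1`

An ethyl group sits on N6, a methyl group on N1, a methyl group on C8 and the carbonyl carbon C2 on N1 in the reaction `CC/[N:6]=[C:8](\C)[N:1](C)[C:2](=O)c1ccncc1>>CC[N:6](/[C:8](C)=[N:1]/C)[C:2](=O)c1ccncc1`. As drawn, from left to right, this step is a 1,3-shift of an acyl group between the two nitrogens of an amidine.

N1 in the reactant carries three single bonds: to its methyl group, to C2 and to C8. N6 has two neighbours, the methylene end of the ethyl group and C8, and its bond to C8 is a double bond. C8 is the carbon between the two nitrogens: it bears a methyl group, the double bond to N6 and the single bond to N1. C2 is the carbon of the acyl group; it bears the carbonyl oxygen, a single bond to N1 and a single bond to a pyridine ring. That ring has six atoms, five carbons and one nitrogen, and the ring nitrogen lies opposite the carbon that carries the acyl group. The reacting atoms form the chain C2, N1, C8, N6 in the reactant, with C2 and N6 at its two ends. Neither structure carries a formal charge, and the two sides contain the same atoms, each side as a single molecule.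

Four bonds differ between the two sides. C2-N6 forms, a new bond between the two ends of that chain. C2-N1 breaks. N1-C8 rises to a double bond. C8-N6 drops to a single bond. The pyridine ring, the carbonyl oxygen, the ethyl group and both methyl groups appear unchanged on the two sides of the arrow, and no bond to hydrogen changes. In the product, `CC[N:6]([C:2](=O)c1ccncc1)/[C:8](C)=[N:1]/C`, N6 bears the acyl group beside the ethyl group and C8, and N1 bears its methyl group and a double bond to C8.

Counted from the reactant at its lowest located minimum; in this class one molecule passes through the saddle point; all at B3LYP-D3(BJ)/def2-SVP, geometries and harmonic frequencies too, as an ideal gas at 298.15 K and 1 atm. A Gibbs free energy of activation adds to the electronic barrier the changes in zero-point energy, thermal enthalpy and, times minus the temperature, entropy. This reaction's barrier: 27.2 kcal/mol in electronic energy, 25.5 kcal/mol in free energy; the correction is -1.7 kcal/mol. One molecule keeps its translation and nearly all its rotation: the entropy term alone comes to -0.2 kcal/mol. Over 59 counted reactions of the class: a median of -1.3 kcal/mol, -2.1 kcal/mol to -0.5 kcal/mol for four in five; here it lies inside that range. Among these reactions a correction of -1.3 kcal/mol brought the electronic barrier to the one in free energy, within a margin of 0.8 kcal/mol, in at least four cases in five. Here: 27.2 kcal/mol less 1.3 kcal/mol leaves 25.9 kcal/mol, against 25.5 kcal/mol computed: 0.4 kcal/mol apart, inside the margin.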